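The 2-fluorophenyl member: `C[N+:1]([B-:3](F)(F)[CH2:2][C:6](c1ccccc1F)=[CH2:7])=[CH2:9]>>C[N:1]([B:3](F)F)[CH2:9][CH2:7][C:6](c1ccccc1F)=[CH2:2]`

The 2-furyl member: `C[N+:1]([B-:3](F)(F)[CH2:2][C:6](c1ccco1)=[CH2:7])=[CH2:9]>>C[N:1]([B:3](F)F)[CH2:9][CH2:7][C:6](c1ccco1)=[CH2:2]`

Taken from left to right as drawn, each of the two reactions is a transfer of the allyl group from boron to the imine carbon within the adduct of an allylborane with an imine, over a ring of six, giving an aminoborane.

Both members share the same reacting frame, with one group apart. Left-hand side, in each member: one molecule in which N1 carries a methyl group, a double bond to C9 and a bond to B3. N1 bears a formal plus charge and B3 a formal minus charge. B3 also holds two fluorines and C2, a methylene carbon bonded to C6, and C6 has a double bond to the methylene end C7.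

Right-hand side, in each member: one molecule again, an aminoborane with no formal charge on N1 or B3. What the right-hand side has and the left-hand side lacks, for both members: C7-C9 forms as a new bond. What is gone: C2-B3 breaks. On the way from drawing to drawing, C6-C2 rises to a double bond, while C7-C6 and N1-C9 each drop to a single bond.

The changed group stands on C6 on both sides. In the 2-fluorophenyl member it is a six-carbon ring with a fluorine on the ring carbon next to the one bonded to C6. In the 2-furyl member it is a five-membered ring with one oxygen, bonded to C6 through the ring carbon next to that oxygen. C6 is itself an atom whose bonds change, and it is next to C2 and C7.

For both members the reaction energy is taken between the reactant and the product, each at its lowest located minimum, right-hand side less left-hand side; what is compared throughout is the reaction energy at B3LYP-D3(BJ)/def2-SVP in the gas phase; lower means more negative or less positive, and a lower member is named only where the two differ by more than 1.0 kcal/mol; the structures of reactants and products were optimised once, at B3LYP-D3(BJ)/def2-SVP, and their harmonic frequencies come from that level too; a molecule's zero-point-corrected energy takes in, beside the electronic energy, the energy that its harmonic vibrations keep at absolute zero.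

The reaction energies in electronic energy are -25.1 kcal/mol (the 2-fluorophenyl member) and -23.4 kcal/mol (the 2-furyl member); the 2-fluorophenyl member's reaction energy is the lower of the two, by 1.7 kcal/mol.

In the zero-point-corrected energy, -23.2 kcal/mol is computed as the reaction energy of the 2-fluorophenyl member, -21.5 kcal/mol as that of the 2-furyl member: the 2-fluorophenyl member is lower in reaction energy by 1.7 kcal/mol.

The difference, the 2-furyl member's reaction energy less the 2-fluorophenyl member's, is what a formal exchange would cost or give: the 2-furyl member's reaction forwards together with the 2-fluorophenyl member's backwards.

The shifts from electronic energy to the zero-point-corrected energy are +1.9 kcal/mol (the 2-fluorophenyl member) and +1.9 kcal/mol (the 2-furyl member); the difference is +1.7 kcal/mol both times: unchanged to the tenth.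

For 182 counted pairs from 134 reactions of the class, a pair's difference changes by a median of 0.1 kcal/mol, against 1.8 kcal/mol for a reaction energy alone, both as sizes; in eight pairs out of ten the change is 0.2 kcal/mol or less; for the 102 pairs that can be ranked in electronic energy, the ranking in the zero-point-corrected energy is the same in 97, reversed in none and too close to call in 5; this pair was itself counted for the class.

If a pair is a new one of this class, take the difference in the zero-point-corrected energy to be its value in electronic energy: within 0.2 kcal/mol of that value eight times out of ten; the lower member stays the lower in 97 of 102 pairs that can be ranked; one reaction energy alone shifts by 1.8 kcal/mol in the median, at least double the 0.1 kcal/mol of a difference; what is measured is the change of the kind of energy, not the error of the harmonic treatment.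

The rule holds exactly here: the difference is the same to the tenth at both settings; and the 2-fluorophenyl member keeps the lower reaction energy from electronic energy to the zero-point-corrected energy.

How often such an estimate holds was counted on some computed cases of the class; for further cases it may hold less often.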